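The ring of atoms in which the bonds change has five members at the saddle point, and the labels in this reaction mark them: `C[N-:9][N+:7]#[C:4]C(F)(F)F.N#C[C:6](C#N)=[CH2:1]>>C[N:9]1[N:7]=[C:4](C(F)(F)F)[C:6](C#N)(C#N)[CH2:1]1`. One molecule on the left is `C[N-:9][N+:7]#[C:4]C(F)(F)F`, a nitrile imine, and the other is `[CH2:1]=[C:6](C#N)C#N`, an alkene with two cyano groups on one carbon. In the nitrile imine a chain of three atoms does the work. N9 carries a methyl group and the formal negative charge, N7 in the middle of the chain carries the formal positive charge, and C4 is triply bonded to N7 and carries the trifluoromethyl group. The alkene brings the other two atoms: C6, which holds both cyano groups, and C1, the methylene end, joined to C6 by a double bond.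

Now look at how the two molecules are joined in the product. C4 bonds to C6, and N9 bonds to C1. The drawn product `C[N:9]1[CH2:1][C:6](C#N)(C#N)[C:4](C(F)(F)F)=[N:7]1` is a five-membered ring, a pyrazoline, and walking round it from N9 one meets N7, C4, C6 and C1. Two new bonds form in this step, C4-C6 and N9-C1. C4-N7 drops to a double bond, and C6-C1 drops to a single bond. The formal charges on N9 and N7 are gone in the product, where N9 is a ring nitrogen carrying the methyl group and N7 is a ring nitrogen doubly bonded to C4. C6 ends up as a ring carbon with four single bonds, and C1 is a ring methylene between C6 and N9.

How high is the barrier to this ring closure? No structure was relaxed in a solvent: each number there rests on single points at the gas-phase geometries and is set against the gas phase; energies are electronic, at B3LYP-D3(BJ)/def2-SVP, the barrier counted from the complex of the two partners; 0.5 kcal/mol or less counts as about the same. For this ring closure the calculation gives a barrier of 5.1 kcal/mol in the gas phase. For acetonitrile, the conductor-like model lowers the barrier by 1.1 kcal/mol; SMD lowers it by 1.0 kcal/mol. The trifluoromethyl group stays on C4 throughout the step, and both cyano groups stay on C6. For toluene, the conductor-like model lowers the barrier by 0.6 kcal/mol; SMD lowers it by 0.3 kcal/mol: the second counts as about the same as in the gas phase. Between the two solvents in the conductor-like model the barrier differs by 0.5 kcal/mol, which counts as about the same. The charges are IAO charges. The labelled atoms are N9, N7 and C4 of the nitrile imine chain and C6 and C1 of the alkene; at them C4-C6 and N9-C1 form, C4-N7 drops to a double bond and C6-C1 drops to a single bond. At the transition state the labelled atoms bear 0.17 e less charge, signs aside, than at the reactant end of the path. Take 100 steps computed alike whose labelled atoms bear over 0.10 e less charge, signs aside, at the transition state: acetonitrile in the conductor-like model lowers the barrier in 31 of them, leaves it about the same in 37 and raises it in 32; this step is among the 31 with the lower barrier; in SMD acetonitrile lowers this step's barrier.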